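The bonds to make in `CO[CH:3]=[C:4]=O.BrC=[C:2]=[O:6]>>CO[C@H:3]1[C:4](=O)[O:6]/[C:2]1=C/Br` are C3-C2 and C4-O6, and no bond has to break outright. The step drawn here, read from left to right, is a [2+2] cycloaddition of two ketenes to a 4-alkylidene beta-lactone (the diketene type).

Take the two partners one at a time. The left partner, `CO[CH:3]=[C:4]=O`, is methoxyketene. C3 is its substituted end: it carries one hydrogen and the methoxy group, attached through the methoxy oxygen, and it is double-bonded to C4. C4 is the central ketene carbon, with a double bond to C3 on one side and a double bond to an unlabelled oxygen on the other. The right partner, `BrC=[C:2]=[O:6]`, is bromoketene. C2 is its central ketene carbon, double-bonded to O6 on one side and to an unlabelled carbon on the other, and that unlabelled carbon carries the bromine and one hydrogen. So each partner brings a cumulated pair of double bonds, and each gives up one of them: methoxyketene its carbon-carbon double bond, bromoketene its carbon-oxygen double bond.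

Now the bookkeeping. C3-C2 forms, and it joins the methoxy-bearing carbon of one partner to the central carbon of the other. C4-O6 forms, and it joins the central carbon of methoxyketene to the oxygen of bromoketene. C3-C4 drops to a single bond. C2-O6 drops to a single bond. Those are the four changes. Each central carbon also keeps a double bond as drawn: C4 to the unlabelled oxygen, C2 to the unlabelled carbon.

The product is `CO[C@H:3]1[C:4](=O)[O:6]/[C:2]1=C/Br`. Its ring has four members, three carbons and one oxygen. Going round it one meets C3, C4, O6 and C2, and then C3 again. C4 is now the carbonyl carbon of the lactone, and O6 is the ring oxygen, bonded to C4 and C2. C2 carries the exocyclic double bond, whose other carbon holds the bromine and one hydrogen. C3 keeps the methoxy group and its hydrogen and is drawn as a stereocentre.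

As for what sits at the reacting atoms: the methoxy group stands directly on C3, one of the two carbons of the new carbon-carbon bond. The bromine stands on no reacting atom; it sits next to C2, on the carbon joined to it. O6 carries no group, and C4 carries only the unlabelled oxygen.

How far a bond has come means the share that it has made of its change in Wiberg bond order between the path's two ends; energies are electronic, at B3LYP-D3(BJ)/def2-SVP, in the gas phase, counted from the complex of the two partners. 12.7 kcal/mol is the barrier, -37.3 kcal/mol the reaction energy. The saddle point has C3-C2 at 2.09 Å (bond order 0.33) and C4-O6 at 2.26 Å (bond order 0.15). At the saddle point the two forming bonds have come 25% of their way on the mean; its class, 251 steps computed alike, has a median of 33%, with eight of ten from 26% to 44%: this step lies at the lower edge of that span, within a point of its end. Cut in two at their median reaction energy, -30.8 kcal/mol, these steps part so: the more downhill half has its saddle points at a median of 28%, the other half at 39%: in this class the bonds have come less far at the saddle points of the more downhill steps; this step is of the more downhill half. Its class beside two others computed alike, in the order of their median reaction energies; each gives that median and the median of how far the bonds have come at the saddle points: 274 steps of the kind a retro-Diels-Alder loss of dinitrogen from a 3,6-dihydropyridazine to a diene: -31.5 kcal/mol, 38%; this step's own class, 251 steps: -30.8 kcal/mol, 33%; 44 steps of the kind a loss of carbon dioxide from a 1,3,4-oxathiazol-2-one to a nitrile sulfide: +8.6 kcal/mol, 62%. Over the steps of this step's class the bond in C3-C2's place is the further along at the saddle point in 97 of every 100, the one in C4-O6's place in 0; in 3 the two are level or no call can be made; in this step C3-C2 is the further along. Within 11 points of the median of this step's class: there lie eight of ten or more of its steps, and so much a next step of the class has to allow for; less far the more downhill that next step is.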